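`C[Si](C)(C)C[C:5]1=[CH:7][C@H:2]2[N:10]=[N:11][C@:3]1(C)[N:9]=[N:6]2>>C[Si](C)(C)C[c:5]1[c:3](C)[n:11][n:10][cH:2][cH:7]1.[N:6]#[N:9]`

`CC(C)(C)[C:5]1=[CH:7][C@H:2]2[N:10]=[N:11][C@:3]1(C)[N:9]=[N:6]2>>CC(C)(C)[c:5]1[c:3](C)[n:11][n:10][cH:2][cH:7]1.[N:6]#[N:9]`

Taken from left to right as drawn, the one reaction is a retro-Diels-Alder loss of dinitrogen from the bicyclic adduct of an azine and an alkyne and so is the other.

In the (trimethylsilyl)methyl member and the tert-butyl member alike, the left-hand side is one bicyclic molecule with the bridgehead atoms C2 and C3, joined by three two-atom bridges: C7 and C5, N10 and N11, N6 and N9. The right-hand side of each member holds two molecules: dinitrogen, made of N6 and N9, and a six-membered ring of C2, C7, C5, C3, N11 and N10. Two bonds break, C3-N9 and N6-C2, and no bond forms between atoms that are unbonded on the left-hand side. N9-N6, a double bond on the left-hand side, is a triple bond on the right-hand side. C2-N10, C3-N11, C3-C5 and C2-C7, single bonds on the left-hand side, gain double-bond character in the new ring. N10-N11 and C5-C7 are double bonds on the left-hand side and bonds of that ring on the right-hand side. The one group changed is the substituent on C5: the (trimethylsilyl)methyl group in the (trimethylsilyl)methyl member, the tert-butyl group in the tert-butyl member. On both sides it stands on C5, next to C3, the atom that loses N9, and two bonds from C2, the atom that loses N6.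

Neither the level nor the medium changes: each number is a reaction energy at B3LYP-D3(BJ)/def2-SVP in the gas phase; the structures of reactants and products were optimised once, at B3LYP-D3(BJ)/def2-SVP, and their harmonic frequencies come from that level too; a reaction energy is, for both members, the difference between the separate, relaxed molecules of the two sides, left-hand side subtracted from right-hand side; lower means further towards the negative; at 1.0 kcal/mol or less apart, two reaction energies are too close to call; in the zero-point-corrected energy each molecule's electronic energy is raised by the zero-point energy of its harmonic vibrations. The (trimethylsilyl)methyl member has a reaction energy of -59.5 kcal/mol in electronic energy, the tert-butyl member one of -57.8 kcal/mol: a difference of 1.7 kcal/mol, and the (trimethylsilyl)methyl member lies lower. The (trimethylsilyl)methyl member's reaction energy in the zero-point-corrected energy amounts to -61.7 kcal/mol, the tert-butyl member's to -60.0 kcal/mol, so that the (trimethylsilyl)methyl member lies 1.7 kcal/mol lower. The difference, the tert-butyl member's reaction energy less the (trimethylsilyl)methyl member's, is what a formal exchange would cost or give: the tert-butyl member's reaction forwards together with the (trimethylsilyl)methyl member's backwards. From electronic energy to the zero-point-corrected energy, -2.2 kcal/mol is the shift of the (trimethylsilyl)methyl member's reaction energy and -2.2 kcal/mol that of the tert-butyl member's: the difference stays at +1.7 kcal/mol, the same to the tenth. The count for this class covers 48 pairs built from 35 reactions: one reaction energy shifts by 2.4 kcal/mol and a pair's difference by 0.1 kcal/mol (median sizes); in eight pairs out of ten the difference changes by 0.2 kcal/mol at most; a lower member is named in electronic energy in 26 pairs; in the zero-point-corrected energy that member stays lower in 25, gives way in none, and the call is too close in 1; that count includes this pair. If the pair is a new one of this class, carry the difference in electronic energy over unchanged; eight times out of ten the difference in the zero-point-corrected energy lies within 0.2 kcal/mol of that; the lower member stays the lower in 25 of 26 pairs that can be ranked; one reaction energy alone shifts by 2.4 kcal/mol in the median, at least double the 0.1 kcal/mol of a difference; the 0.2 kcal/mol reflects how the differences scatter, not how accurate the harmonic treatment is. The rule holds exactly here: the difference is the same to the tenth at both settings; the ranking is the same both times: the (trimethylsilyl)methyl member lies lower in electronic energy and in the zero-point-corrected energy.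

How often such an estimate holds was counted on some computed cases of the class; for further cases it may hold less often.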